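I read the drawn structures before anything else. One reactant is `[O:3]=[CH2:1]`, a carbonyl group with two hydrogens on C1 and nothing more. The other is `C[CH:8](N)[CH:4](N)O`. C4 carries an amino group, a hydroxyl group and H4. Its neighbour C8 carries a methyl group, an amino group and H8.

Now the bookkeeping. C1-H4 forms and O3-H8 forms. H4-C4 breaks and H8-C8 breaks. In the products, `[CH3:1][OH:3]` holds both hydrogens, and in `C/[C:8](N)=[C:4](/N)O` C4-C8 rises to a double bond. C1-O3 drops to a single bond. The reacting atoms C1, O3, H8, C8, C4 and H4 make a ring of six at the transition state.

What would one say without numbers? The forecaster reasoned that the amino and hydroxyl groups on C4 make H4 hydride-like, since two lone-pair donors should stabilise a developing cation at C4. It thought that the parent transfer without such groups has a very high barrier. The donors should bring that barrier down considerably. The forecaster expected the proton-like H8 to have moved little at the saddle point. H8-C8 should then be only modestly stretched, and the forecaster expected the O3-H8 contact to be fairly long. The forecaster judged that such a stretch costs the carbon-hydrogen bond a greater share of its bond order than the long contact to oxygen has gained. It concluded that the breaking of H8-C8 would be further along than the making of O3-H8.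

The saddle point and the energies are the RGD1 data set's: electronic energies at B3LYP-D3/TZVP in the gas phase, each side as the set optimised it, each molecule on its own. The set assigned the saddle point to this reaction with a trained classifier and reports no path followed from it at a DFT level. Bond orders (Wiberg, IAO basis) and IAO charges are ours, at B3LYP-D3(BJ)/def2-SVP on the set's geometries.

I take the hydrogen H4 and its two carbons. The optimised saddle point has a C1-H4 distance of 1.21 Å at the transition state and an H4-C4 distance of 1.64 Å. How far is that in bond order? C1-H4 stands at 73% of its change in bond order, and H4-C4 stands at 74% of its change in bond order.

Next the hydrogen H8. Here I find an H8-C8 distance of 1.16 Å and an O3-H8 distance of 1.54 Å. For the carbon side, the forecast of 1.25 Å for H8-C8 is 0.09 Å longer than the calculated value and counts as a hit. The forecast of 1.40 Å for O3-H8 is 0.14 Å shorter than the calculated value and counts as a hit. In shares of change, H8-C8 stands at 25% of its change in bond order, and O3-H8 stands at 24% of its change in bond order. Concerning these two bonds to H8, the blind forecast that H8-C8 would be further along than O3-H8 at the transition state stays open: the calculation does not settle it.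

I set the two hydrogens side by side. At the transition state, O3-H8 is less advanced than C1-H4. At the transition state, H8-C8 is less advanced than H4-C4. As one figure for the unevenness, the calculation gives a synchronicity of 0.67 at the transition state. Where does the whole picture sit? On average the four forming and breaking bonds stand at 49% of their change in bond order at the transition state, and the saddle point is central.

Only now the energies. The climb comes out as a barrier of 36.6 kcal/mol above the separate reactants. On that height, the blind forecast of 40.0 kcal/mol for the barrier lies 3.4 kcal/mol over the calculated value. Between the two sides I read a reaction energy of 2.9 kcal/mol. For the way back there is a reverse barrier above the separate products that comes to 33.7 kcal/mol.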